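Both reactants share one carbon chain. In `C=[CH:1]/[C:6](N)=[CH:7]\[CH:2]=O` the amino group sits on C6, the formyl carbon C2 is bonded to C7, and C1 is the inner carbon of a vinyl group attached to C6. The other reactant, `C=[C:1](C)/[C:6](N)=[CH:7]\[CH:2]=O`, has the same skeleton with a methyl group on C1 in place of the hydrogen. The products are `[CH:7]#[C:6]N` in both cases, beside `C=[CH:1][CH:2]=O` for the hydrogen member and `C=[C:1](C)[CH:2]=O` for the methyl member. Setting reactant and products side by side shows what has to change. C6-C1 breaks, C2-C7 breaks, and C2-C1 forms, while C6-C7 is drawn double in the reactant and triple in the product. The four reacting atoms C1, C6, C7 and C2 form a ring of four atoms at the transition state. The varied group therefore stands directly on a reacting atom, one that gives up one carbon-carbon bond and receives another.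

The forecaster reasoned that the amino group would push electron density toward C7 and the departing formyl carbon. It thought that the fragment holding C1 would be left poor in electrons while the formyl carbon approaches it. A methyl group on C1 should feed that centre by its inductive push, and it should also stabilise the more substituted alkene of the product. The forecaster judged that a methyl group on the very carbon that receives the formyl group would bring some penalty in so tight an arrangement. It concluded that the electronic help would outweigh that penalty. The forecaster expected the methyl member to have the lower barrier, with a narrow gap between the two.

For the energies, the level is B3LYP-D3/TZVP in the gas phase and the energies are given in electronic energy, unless something else is named; a barrier is counted from the reactant as the data set optimised it on its own. The energies are the RGD1 data set's own, at B3LYP-D3/TZVP; the set assigned each saddle point to its reaction with a trained classifier and reports no path followed from any of them at a DFT level; bond orders and charges are ours, at B3LYP-D3(BJ)/def2-SVP on the data set's geometries. On the ranking of the two members, the blind forecast that the methyl member would have the lower barrier holds: the barrier in electronic energy at B3LYP-D3/TZVP in the gas phase (above the reactant as the data set optimised it on its own) for the methyl member, 97.0 kcal/mol, is lower than that for the hydrogen member, 99.1 kcal/mol. The blind forecast of 1.5 kcal/mol for the gap by which the methyl member would lie below the other, both barriers taken in electronic energy at B3LYP-D3/TZVP in the gas phase (above the reactant as the data set optimised it on its own), came out 0.6 kcal/mol too small, which counts as a hit. Stated as a difference, the barrier in electronic energy at B3LYP-D3/TZVP in the gas phase (above the reactant as the data set optimised it on its own) of the methyl member lies 2.1 kcal/mol below that of the hydrogen member.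

The transition states come next, and for them bond orders are Wiberg bond orders in the IAO basis and charges are IAO charges, at B3LYP-D3(BJ)/def2-SVP on the data set's geometries. The methyl group stands on C1, and the bonds to C1 are set against the third changing bond. In the computed structure C6-C1 is further along than C2-C7 at the transition state of the hydrogen member, and C2-C1 is further along than C2-C7 at the transition state of the hydrogen member. The other saddle point is described in like terms: at the transition state of the methyl member, C2-C7 is less advanced than C6-C1, and at the transition state of the methyl member, C2-C7 is less advanced than C1-C2. On its position between the two sides, the transition state is central in both members. Across the pair, the two members are about the same in the mean share of their change in bond order that the three forming and breaking bonds have made, the charge on C6, the charge on C7, the charge on C2 and the synchronicity, all at the transition state. The substituted atom itself stands apart: the charge on C1 at the transition state of the hydrogen member, -0.20 e, is more negative than that at the transition state of the methyl member, -0.06 e. For the energy of the whole step, the reaction energy in electronic energy at B3LYP-D3/TZVP in the gas phase (between the molecules of the two sides, each as the data set optimised it on its own) for the hydrogen member, 50.0 kcal/mol, is higher than that for the methyl member, 46.4 kcal/mol.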